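On seeing the ester `CNCC(=O)OC`, the forecaster thought of a four-centre fragmentation that should give an aldehyde and formaldehyde. The labelled reaction is `CNC[C:7](=O)[O:6][CH3:1]>>CNC[CH:7]=O.[O:6]=[CH2:1]`. As drawn, C7-H1 forms, C1-H1 breaks and C7-O6 breaks, and the products are `CNCC=O` and `C=O`.

What would have to be known to guess the height of the barrier? The forecaster reasoned that H1 must bridge two carbons joined only through O6. It pictured a tight ring of four atoms, and it expected poor overlap for the hydrogen in flight. The forecaster argued that a strong ester carbon-oxygen bond would have to be cleaved as well. It judged that the aminomethyl group on C7 would give the accepting carbon no help worth counting. From these points the forecaster concluded that the barrier should lie above that of ordinary pericyclic steps.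

What would have to be known to place the saddle point? The forecaster assumed that the products should lie above the reactant in energy. It inferred that the transition state would be late. It expected both bonds to H1 to have much the same length there, and it guessed that the breaking bond would be slightly the shorter of the two.

The saddle point and the energies at ωB97X-D3/def2-TZVP are those of the data set of Grambow, Pattanaik and Green: electronic energies in the gas phase, each side as the set optimised it, the molecules of a side together as one complex. The set checked that the motion of the imaginary mode fits the bonds that change and reports no path followed down from the saddle point. Bond orders (Wiberg, IAO basis) and IAO charges are ours, at B3LYP-D3(BJ)/def2-SVP on the set's geometries, as is any energy named at that level.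

How is the saddle point characterised at all? The optimised structure has a single imaginary frequency of 1052i cm-1, and the reacting atoms C1, H1, C7 and O6 form a ring of four atoms.

Where does H1 sit between its two carbons? For the new bond the calculation finds a C7-H1 distance of 1.33 Å at the transition state, to be set beside a C7-H1 distance of 1.11 Å in the products' complex. On that length, the blind forecast of 1.42 Å for C7-H1 at the transition state is 0.09 Å longer than the calculated value and counts as a hit. The bond to the methyl carbon has a C1-H1 distance of 1.09 Å in the reactant and a C1-H1 distance of 1.40 Å at the transition state. The forecast of 1.38 Å for C1-H1 is 0.02 Å shorter than the calculated value and counts as a hit. Side by side, C1-H1 at the transition state, 1.40 Å, is longer than C7-H1, 1.33 Å. The guess that the breaking bond would be slightly the shorter of the two does not hold.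

What of the ester bond? The geometries show a C7-O6 distance of 1.34 Å in the reactant and a C7-O6 distance of 1.89 Å at the transition state.

Lengths alone do not say how much bonding is present, and the bond orders speak to that. At the saddle point there is a bond order of 0.45 for C7-H1, and the bond order of C1-H1 at the transition state, 0.39, and that of C7-O6, 0.35, are about the same. The fourth side of the ring has a bond order of 1.29 for O6-C1 at the transition state.

Does charge shift within the ring? The analysis puts -0.34 e on O6 in the reactant and -0.51 e on O6 at the transition state. For the hydrogen it puts 0.14 e on H1 in the reactant and 0.07 e on H1 at the transition state.

How high is the saddle point? The computed energies give a barrier of 81.2 kcal/mol above the reactant. Against this figure, the blind forecast of 68.0 kcal/mol for the barrier lies 13.2 kcal/mol under the calculated value. The two sides differ by a 33.5 kcal/mol reaction energy. The way back has a 47.7 kcal/mol reverse barrier above the products' complex.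

How far has each bond come at the saddle point? Bond by bond: C7-H1 has made 50% of its change in bond order at the transition state, C1-H1 has made 59% of its change in bond order, and C7-O6 has made 69% of its change in bond order. Of the two bonds at C7, C7-O6 is further along than C7-H1 at the transition state. Over the set, the three forming and breaking bonds have made 59% of their change in bond order on average at the transition state. As to the position of the saddle point, the blind forecast that the transition state would be late does not hold: the transition state is central.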